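`C=[C:6](C#N)[C:9](=[C:5](O)O)[NH2:4]`

Start with the groups, everyone: two hydroxyl groups sit on C5, an amino group sits on C9, and C6 bears a cyano group and a methylene end. The step as drawn is `C=[C:6](C#N)[C:9](=[C:5](O)O)[NH2:4]>>C=[C:6](C#N)[C:5](O)(O)[C-:9]=[NH2+:4]`. A carbon-carbon bond forms, a carbon-carbon bond breaks, a carbon-nitrogen single bond becomes a double bond and a carbon-carbon double bond becomes a single bond: this step and the other members of its class, steps that start from one molecule, taken from a public data set and computed anew, share this pattern of bonds. The class takes in which changing bonds share an atom and leaves out all else in a structure; in size the members go up to 10 non-hydrogen atoms.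

What is the reactant, then? It is an open chain with a carbon-carbon double bond between C5 and C9. C9 is joined to three neighbours: C5, N4 and C6, the last two by single bonds. C6 carries a second double bond, the one to its methylene end. C5 and C6 share no bond in this molecule.

Which bonds change? C5-C6 forms and C9-C6 breaks. Where does that put C6? It now stands on C5. C9-N4 rises to a double bond, and C5-C9 drops to a single bond. At the saddle point C5, C6 and C9 form a three-membered ring, with N4 outside it.

And what is new in the product? C5 now bears four single bonds, to C6, C9 and its two hydroxyl groups. C9 has two neighbours, C5 and N4, and a formal negative charge. N4 has a formal positive charge.

In this class one molecule passes through the saddle point; its barriers here are measured from the minimum at the reactant end of the path, at B3LYP-D3(BJ)/def2-SVP, on that level's own geometries and harmonic frequencies, the gas ideal at 1 atm, 298.15 K. From electronic to Gibbs free energy a barrier adds three changes: zero-point energy, thermal enthalpy, and entropy times minus the temperature. For this step the calculation gives 72.2 kcal/mol in electronic energy and 69.4 kcal/mol in free energy: its correction is -2.8 kcal/mol. 110 steps of the class are counted: their median correction is -1.6 kcal/mol, and four of five run from -2.5 kcal/mol to -0.8 kcal/mol; this step's correction lies under that range. To estimate a further step of this class, take 1.6 kcal/mol off its electronic barrier and expect to be within 0.9 kcal/mol, as for at least four in five counted steps. On this step the rule predicts 70.6 kcal/mol, the calculation finds 69.4 kcal/mol, 1.2 kcal/mol away, outside the margin.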